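`c1ccc([N+:7](=[CH2:2])[O-:5])cc1.CS(=O)(=O)[C:8]#[N:3]`

A phenyl group sits on the nitrogen N7 of the nitrone, whose methylene carbon C2 and oxygen O5 are the atoms that react; in its partner, a methylsulfonyl group sits directly on C8, the carbon of the cyano group, whose nitrogen is N3. The step as drawn is `c1ccc([N+:7](=[CH2:2])[O-:5])cc1.CS(=O)(=O)[C:8]#[N:3]>>CS(=O)(=O)[C:8]1=[N:3][CH2:2][N:7](c2ccccc2)[O:5]1`. The step drawn here, read from left to right, is a 1,3-dipolar cycloaddition of a nitrone to a cyano group. The nitrone carries separated formal charges, plus on N7 and minus on O5, and a double bond joins N7 to C2. The partner, methanesulfonyl cyanide, has a triple bond between C8 and N3. The methylene end C2 bears two hydrogens and no further group, whereas C8 bears the sulfur of the sulfonyl group. On the product side the two molecules have become one neutral molecule, `CS(=O)(=O)[C:8]1=[N:3][CH2:2][N:7](c2ccccc2)[O:5]1`, with a five-membered ring made up of O5, N7, C2, N3 and C8. Two bonds form: C2-N3 joins the methylene carbon to the cyano nitrogen, and O5-C8 joins the nitrone oxygen to the cyano carbon. No connection between atoms is lost. C2-N7 drops to a single bond, and N3-C8 drops from a triple to a double bond. The formal charges on N7 and O5 are gone from the product. N7, the atom bearing the phenyl group, takes part in neither new bond, but it is bonded to both C2 and O5, the nitrone atoms that do. Throughout this class two molecules become one; each reaction energy is the difference between the separate, relaxed molecules of the two sides: what the product side has, less what the reactant side has; everything here is at B3LYP-D3(BJ)/def2-SVP in the gas phase, the geometries and harmonic frequencies too; 298.15 K, every species an ideal gas at 1 atm; the entropy term means minus the temperature times the entropy of the product side less that of the reactant side, so lost entropy shows as a plus. For this step the calculation gives a reaction energy of -38.1 kcal/mol in electronic energy and of -21.2 kcal/mol in free energy: its correction is +16.9 kcal/mol. Two molecules end as one, so free motion has turned into vibration: the entropy term alone comes to +13.9 kcal/mol; zero-point energy and thermal enthalpy make up the other +3.0 kcal/mol of the correction. Class aside, over 30,148 computed steps in which two molecules become one, none larger than 28 non-hydrogen atoms, the corrections centre on a median of +18.1 kcal/mol, with four in five between +16.0 kcal/mol and +19.8 kcal/mol; for a similar step of a class not counted here the rule by the count of molecules says: add 18.1 kcal/mol to its electronic reaction energy; margin 2.1 kcal/mol. That margin comes from the classes counted, most of them cycloadditions, and does not hold for every class: many steps that join two molecules add only about 15 kcal/mol. Narrowed to this class (69 counted steps) the median correction is +16.5 kcal/mol and four in five fall between +15.8 kcal/mol and +17.2 kcal/mol; this step lies inside that range. With the class known, add 16.5 kcal/mol to a further step's electronic reaction energy to get the one in free energy, with a margin of 0.7 kcal/mol (how far that range reaches from its median: at least four in five of the counted steps stay within that margin); the margins told here describe the correction's spread, not the reaction energy's accuracy. This step by the count of molecules: -20.0 kcal/mol, against -21.2 kcal/mol from the calculation, a gap of 1.2 kcal/mol, inside the count's margin of 2.1 kcal/mol. By the class's median, -38.1 kcal/mol plus 16.5 kcal/mol, the estimate for this step is -21.6 kcal/mol: a gap of 0.4 kcal/mol to the computed -21.2 kcal/mol, inside the class's margin of 0.7 kcal/mol; of the two the class's rule lands nearer.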